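Let us put the two molecules on the board, `C/[CH:1]=[CH:3]\O` and `C=[C:5](C)[NH:7]N`, and look at what can happen between them. In the left molecule C1 carries a methyl group and C3 the hydroxyl group, with a double bond between the two. In the right molecule C5 carries a methylene group and a methyl group, and N7 ties C5 to a terminal nitrogen. The two paths share a plan: N7-C5 breaks, C5 and N7 each find a new partner on the double bond, and C3-C1 drops to a single bond. What differs is which atom goes to which carbon.

On path 2, C5-C3 forms and N7-C1 forms, as in `C/[CH:1]=[CH:3]\O.C=[C:5](C)[NH:7]N>>C=[C:5](C)[C@@H:3](O)[C@@H:1](C)[NH:7]N`. C3 then holds the hydroxyl group and C5, while C1 holds the methyl group and N7. On path 1 the pairing swaps: C5-C1 forms and N7-C3 forms, as in `C/[CH:1]=[CH:3]\O.C=[C:5](C)[NH:7]N>>C=[C:5](C)[C@H:1](C)[C@H:3](O)[NH:7]N`. Here C3 holds the hydroxyl group and N7, and the product is `C=[C:5](C)[C@H:1](C)[C@H:3](O)[NH:7]N`, against `C=[C:5](C)[C@@H:3](O)[C@@H:1](C)[NH:7]N` on path 2. Both products carry a new carbon-carbon bond and a new carbon-nitrogen bond, and both keep the methylene group on C5.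

We have a set of open questions. How far has each bond come at each transition state? How high does each barrier stand above the common start? And how do the charges on the ring atoms compare between the two paths?

Either way the reacting atoms form a ring of four atoms at the transition state: C1, C3, C5 and N7. To follow the bonds round that ring we need a measure, and by bond order is meant the Wiberg bond order in the IAO basis, by charge the IAO charge, at B3LYP-D3(BJ)/def2-SVP. The transition state is central in both paths. We take path 2 to begin with: C5-C3 stands at 69% of its change in bond order at the transition state of path 2. Going round the ring, N7-C1 stands at 48% of its change in bond order, and N7-C5 stands at 28% of its change in bond order. Now the swapped pairing: C5-C1 stands at 66% of its change in bond order at the transition state of path 1. Going round the ring again, N7-C3 stands at 47% of its change in bond order, and N7-C5 stands at 22% of its change in bond order.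

Now we need heights on the board. The level is ωB97M-V/def2-TZVP//B3LYP-D3(BJ)/def2-SVP in the gas phase and the energies are given in electronic energy, unless something else is named; a barrier is counted from the complex of the two partners. Where does each transition state stand? Going from path 1 to path 2 raises the barrier in electronic energy above the complex of the two partners at ωB97M-V/def2-TZVP//B3LYP-D3(BJ)/def2-SVP in the gas phase by 8.1 kcal/mol, from 69.9 kcal/mol to 78.0 kcal/mol. With both heights up, path 1 is favoured over path 2, of the paths computed.

Where do the two transition states differ? We go one bond at a time. Which new bond has come further on each path? At the transition state of path 2, N7-C1 is less advanced than C5-C3, and C5-C1 is further along than N7-C3 at the transition state of path 1. How does the bond being lost stand against the new carbon-carbon bond? At the transition state of path 2, C5-C3 is further along than N7-C5, and C5-C1 is further along than N7-C5 at the transition state of path 1. For the two bonds at N7, at the transition state of path 1, N7-C5 is less advanced than N7-C3. The breaking bond can also be set across the two paths: the share of its change in bond order that N7-C5 has made at the transition state of path 2, 28%, is larger than that at the transition state of path 1, 22%.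

And the ring atoms themselves? The two paths are about the same in the charge on C5 and the charge on N7, all at the transition state. That leaves C1 and C3. The optimised structure shows C1 with a charge of -0.05 e at the transition state of path 2 beside C3 with a charge of 0.01 e. Its rival shows C1 with a charge of -0.20 e at the transition state of path 1 beside C3 with a charge of 0.17 e.

Now the two ends of the paths. The reaction energy in electronic energy between the minima at the two ends of the path at ωB97M-V/def2-TZVP//B3LYP-D3(BJ)/def2-SVP in the gas phase on path 1, -11.2 kcal/mol, is lower than that on path 2, -6.6 kcal/mol.

And the barriers at the level of the geometries? The calculation comes to a barrier of 76.5 kcal/mol in electronic energy above the complex of the two partners at B3LYP-D3(BJ)/def2-SVP in the gas phase on path 2. Beside it stands a barrier of 69.4 kcal/mol in electronic energy above the complex of the two partners at B3LYP-D3(BJ)/def2-SVP in the gas phase on path 1.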